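Start with the groups in `O=[C:7]=[CH:1]F.CO[C:2](OC)=[CH2:9]>>CO[C:2]1(OC)[C:7](=O)[C@@H:1](F)[CH2:9]1`. C1 of the ketene carries a fluorine and a hydrogen and is double-bonded to C7, and C7 carries the ketene's oxygen. On the other partner, C2 carries two methoxy groups and is double-bonded to C9, a methylene end. As drawn, from left to right, this step is a [2+2] cycloaddition of a ketene with an alkene to a cyclobutanone. Two bonds form: C1-C9 joins the fluorine-bearing carbon to the methylene end, and C7-C2 joins the ketene's central carbon to the carbon with the two methoxy groups. C1-C7 drops to a single bond, and C2-C9 drops to a single bond. The product has a new four-membered all-carbon ring with C7 as its ketone carbon. C1, on one side of C7, is now a stereocentre, drawn in one configuration. C2, on the other side of C7, now has four single bonds, and C9 is a ring methylene between C1 and C2. Geometries from B3LYP-D3(BJ)/def2-SVP; on them electronic energies in the gas phase, barriers from the separated molecules. This step's barrier reads 19.3 kcal/mol at B3LYP/def2-SVP and 13.0 kcal/mol at B3LYP-D3(BJ)/def2-SVP, a move by -6.3 kcal/mol. The 76 steps of its class computed alike show -6.1 kcal/mol in the median for that change, eight of ten between -7.0 kcal/mol and -5.2 kcal/mol: this step lies inside that span. For a next step of this class computed alike, add the class's median to its barrier at B3LYP/def2-SVP and allow 0.9 kcal/mol either way for the barrier at B3LYP-D3(BJ)/def2-SVP: it held in eight of ten or more of these steps. Taken as it is, this step's barrier at B3LYP/def2-SVP misses the one at B3LYP-D3(BJ)/def2-SVP by 6.3 kcal/mol; once the median is added the distance is 0.2 kcal/mol (the sum: 13.2 kcal/mol): within the allowance. This step is itself among the 76 steps counted.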